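I start from the drawing: `COC(=O)C[N:6]=[N+:8]=[N-:1].CC(=O)O[CH:5]=[CH2:7]>>COC(=O)C[N:6]1[N:8]=[N:1][CH2:7][C@@H:5]1OC(C)=O`. What sits on the reacting atoms? N6 carries a methylene, and that methylene carries the methyl ester group. N8 is the central nitrogen of the azide and N1 its terminal one. C5 carries the acetoxy oxygen. C7 is a bare methylene end. I read the new bonds next. N6-C5 forms. N1-C7 forms. N6-N8 drops to a single bond, and C5-C7 drops to a single bond. The product holds a ring of five atoms. I commit to that.

As drawn, from left to right, this step is a 1,3-dipolar cycloaddition of an azide to an alkene.

The forecaster reasoned that the acetoxy oxygen would donate only weakly into the alkene. The forecaster reasoned that the ester group would have a slight effect on the azide. The forecaster pictured a fairly ordinary azide meeting a weakly activated alkene. It reasoned that crossing the barrier would call for heating. The forecaster reasoned that two pi bonds would be traded for two sigma bonds. It expected a strongly downhill reaction with no special help or penalty from the acetoxy group.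

Now I fix my convention: unless something else is named, barriers are counted from the separated molecules and given in electronic energy, in the gas phase, at ωB97M-V/def2-TZVP//B3LYP-D3(BJ)/def2-SVP. The calculation gives a 15.0 kcal/mol barrier at ωB97M-V/def2-TZVP//B3LYP-D3(BJ)/def2-SVP in the gas phase, in electronic energy, above the separated molecules. The blind forecast of 24.0 kcal/mol for the barrier in electronic energy above the separated molecules at ωB97M-V/def2-TZVP//B3LYP-D3(BJ)/def2-SVP in the gas phase proved 9.0 kcal/mol too high.

I go on through the kinds of energy. With zero-point energy I reach a 16.3 kcal/mol barrier at ωB97M-V/def2-TZVP//B3LYP-D3(BJ)/def2-SVP in the gas phase, in electronic energy with zero-point energy, above the separated molecules. Enthalpy comes next, with a 15.5 kcal/mol barrier at ωB97M-V/def2-TZVP//B3LYP-D3(BJ)/def2-SVP in the gas phase, in enthalpy, above the separated molecules. Free energy brings a 30.2 kcal/mol barrier at ωB97M-V/def2-TZVP//B3LYP-D3(BJ)/def2-SVP in the gas phase, in free energy (harmonic, 1 atm), above the separated molecules. I change the treatment of the low modes and land on a 30.6 kcal/mol barrier at ωB97M-V/def2-TZVP//B3LYP-D3(BJ)/def2-SVP in the gas phase, in free energy (low modes after Grimme, 1 atm), above the separated molecules.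

Now the standard state. The standard state of a free energy for dissolved molecules is a fixed molar concentration of each species. On that footing I read a 28.3 kcal/mol barrier at ωB97M-V/def2-TZVP//B3LYP-D3(BJ)/def2-SVP in the gas phase, in free energy (harmonic, 1 M), above the separated molecules. With the low modes after Grimme I read a 28.7 kcal/mol barrier at ωB97M-V/def2-TZVP//B3LYP-D3(BJ)/def2-SVP in the gas phase, in free energy (low modes after Grimme, 1 M), above the separated molecules.

I keep the geometries and change the method. On the geometries optimised at B3LYP-D3(BJ)/def2-SVP, the saddle point's and those of the minima on both sides, the barrier in electronic energy above the separated molecules in the gas phase comes to 7.9 kcal/mol at B3LYP-D3(BJ)/def2-SVP, 11.4 kcal/mol at M06-2X/6-31G(d), 8.2 kcal/mol at PBE0-D3(BJ)/def2-SVP, 14.5 kcal/mol at ωB97X-D/6-311+G(d,p) and 15.0 kcal/mol at ωB97M-V/def2-TZVP. I take the comparisons one at a time. Here is the nearest one: going from B3LYP-D3(BJ)/def2-SVP to PBE0-D3(BJ)/def2-SVP//B3LYP-D3(BJ)/def2-SVP, in electronic energy in the gas phase, moves the barrier, counted from the separated molecules, by 0.3 kcal/mol: the two values count as about the same. Next, going from B3LYP-D3(BJ)/def2-SVP to M06-2X/6-31G(d)//B3LYP-D3(BJ)/def2-SVP, in electronic energy in the gas phase, raises the barrier, counted from the separated molecules, by 3.5 kcal/mol. Then, going from B3LYP-D3(BJ)/def2-SVP to ωB97X-D/6-311+G(d,p)//B3LYP-D3(BJ)/def2-SVP, in electronic energy in the gas phase, raises the barrier, counted from the separated molecules, by 6.6 kcal/mol.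

Where does the step lead? I arrive at a reaction energy of -31.4 kcal/mol at ωB97M-V/def2-TZVP//B3LYP-D3(BJ)/def2-SVP in the gas phase, in electronic energy, between the minima at the two ends of the path. I also note a reaction energy of -25.9 kcal/mol at B3LYP-D3(BJ)/def2-SVP in the gas phase, in electronic energy, between the minima at the two ends of the path. I finish with a reaction energy of -38.3 kcal/mol at ωB97M-V/def2-TZVP//B3LYP-D3(BJ)/def2-SVP in the gas phase, in electronic energy, between the separate, relaxed molecules of the two sides. The blind forecast of -29.0 kcal/mol for the reaction energy in electronic energy between the separate, relaxed molecules of the two sides at ωB97M-V/def2-TZVP//B3LYP-D3(BJ)/def2-SVP in the gas phase proved 9.3 kcal/mol too high.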